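`CO[B:7](OC)[CH2:8][C:6]#[CH:3].CC(C)[CH:4]=[O:2]`

Boron B7 carries two methoxy groups and is bonded to the methylene carbon C8, which stands beside the carbon-carbon triple bond; the terminal alkyne carbon C3 bears one hydrogen. In the second molecule an isopropyl group and one hydrogen sit on the carbonyl carbon C4, which is doubly bonded to O2. The reaction as drawn is `CO[B:7](OC)[CH2:8][C:6]#[CH:3].CC(C)[CH:4]=[O:2]>>CO[B:7](OC)[O:2][C@@H:4](C(C)C)[CH:3]=[C:6]=[CH2:8]`. As drawn, from left to right, this step is a propargylboration of an aldehyde, in which the far end of the triple bond takes the carbonyl carbon over a ring of six. On the left stand two molecules: the boronic ester `[CH:3]#[C:6][CH2:8][B:7](OC)OC` and the aldehyde `CC(C)[CH:4]=[O:2]`. On the right stands one molecule, `[CH2:8]=[C:6]=[CH:3][C@@H:4]([O:2][B:7](OC)OC)C(C)C`, which is an allene and a borate ester at once. Two bonds are new on the product side. C3-C4 forms between the terminal alkyne carbon and the carbonyl carbon, and B7-O2 forms between boron and the carbonyl oxygen. One bond is gone: C8-B7 breaks. In the drawing, C3-C6 drops to a double bond, C6-C8 rises to a double bond, and O2-C4 drops to a single bond. C3, C6 and C8 make up the allene, with C8 as its methylene end. Boron on the right is bound to three oxygens. C4 is a stereocentre in the product, with its configuration given in the drawing; the reactant side has no stereocentre. Everything here is at B3LYP-D3(BJ)/def2-SVP in the gas phase, the geometries and harmonic frequencies too; throughout this class two molecules become one; a reaction energy here is the product side's energy less the reactant side's, taken between the separate, relaxed molecules of the two sides; free energies are for ideal gases at 298.15 K, each species at 1 atm. The correction of this step is +15.8 kcal/mol: its reaction energy is -48.0 kcal/mol in electronic energy and -32.2 kcal/mol in free energy. +13.1 kcal/mol is the entropy term by itself: two freely moving molecules have become one, which trades translation and rotation for vibration; beside the entropy term stands +2.7 kcal/mol of zero-point energy and thermal enthalpy. For the 22,021 computed steps of whatever class in which two molecules become one, the largest with 28 non-hydrogen atoms, the corrections have their median at +18.1 kcal/mol; +16.1 kcal/mol to +19.7 kcal/mol holds four in five; for a step whose class is not counted, that gives: electronic reaction energy plus 18.1 kcal/mol, margin 2.0 kcal/mol. That count is mostly of cycloadditions, though, and a whole class of any kind can lie outside its margin, often at about 15 kcal/mol. In this one class 34 steps are counted: median correction +15.9 kcal/mol, four fifths of them between +14.8 kcal/mol and +16.7 kcal/mol; the step told here stands inside that range. Knowing the class sharpens the estimate: add 15.9 kcal/mol to the electronic reaction energy of a further step to reach the one in free energy, margin 1.1 kcal/mol (how far that range reaches from its median); neither margin says how accurate a reaction energy is at this level: each measures the spread of the correction. Here the rule by the count of molecules yields -29.9 kcal/mol and the calculation -32.2 kcal/mol: a gap of 2.3 kcal/mol, outside that rule's margin of 2.0 kcal/mol. With the class known, -48.0 kcal/mol plus 15.9 kcal/mol comes to -32.1 kcal/mol, which leaves 0.1 kcal/mol to the computed -32.2 kcal/mol, inside the class's margin of 1.1 kcal/mol; on this step the class's rule is the closer of the two.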